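`CS(=O)(=O)[C:8]([CH:4]=[CH2:7])=[CH2:6].O=C/[CH:2]=[CH:9]/Cl`

On seeing the two structures, the forecaster thought of a ring closure between two partners that both carry groups pulling electron density away. The forecaster reasoned that the methylsulfonyl group on C8 would weaken the four-carbon partner as a giver of electrons. It reasoned that the formyl group and the chlorine would leave the other partner short of electrons as well. With the usual pairing weakened in this way, the barrier was expected to lie above that of an ordinary case of this kind.

On the bonds, the forecaster argued that the formyl group should polarise the two-carbon partner. C9 was thought to be the carbon that takes electrons most readily, so the contact from C7 to C9 should be the tighter one at the saddle point. The forecaster judged that C2 would be the poorer site, and that C6 would feel the pull of the sulfonyl-bearing carbon next to it. The contact from C6 to C2 was therefore expected to be the wider one. Because both partners seemed deactivated to the forecaster, the saddle point should lie centrally on the way from starting materials to product.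

Now the structures as drawn. Partner A is `[CH2:7]=[CH:4][C:8](=[CH2:6])S(C)(=O)=O`, which bears C4, C6, C7 and C8, and partner B is `O=C/[CH:2]=[CH:9]/Cl`, which bears C2 and C9. Two bonds form, C7-C9 and C6-C2, and the product `CS(=O)(=O)[C:8]1=[CH:4][CH2:7][C@H:9](Cl)[C@@H:2](C=O)[CH2:6]1` contains a six-membered carbon ring. In the drawing C7-C4 drops to a single bond, as do C8-C6 and C9-C2, while C4-C8 rises to a double bond. At the transition state the reacting atoms form a ring of six atoms, in the endo shape, with the formyl group s-cis to the C9-C2 double bond, and the path runs in one stage.

The geometry comes next. The optimised saddle point has C7-C9 measuring 2.17 Å at the transition state. For this contact, the forecast of 2.15 Å for C7-C9 came out 0.02 Å too short, which counts as a hit. The other closing contact appears with C6-C2 measuring 2.39 Å. The forecast of 2.45 Å for C6-C2 came out 0.06 Å too long, which counts as a hit.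

The next question is what the climb costs. A word on conventions: energies are given in electronic energy at ωB97M-V/def2-TZVP//B3LYP-D3(BJ)/def2-SVP in the gas phase, unless something else is named, and a barrier is counted from the separated molecules. The calculation finds a 15.4 kcal/mol barrier in electronic energy above the separated molecules at ωB97M-V/def2-TZVP//B3LYP-D3(BJ)/def2-SVP in the gas phase. Set against that number, the blind forecast of 24.5 kcal/mol for the barrier in electronic energy above the separated molecules at ωB97M-V/def2-TZVP//B3LYP-D3(BJ)/def2-SVP in the gas phase came out 9.1 kcal/mol too high. The ring closure then ends with a -51.5 kcal/mol reaction energy in electronic energy between the separate, relaxed molecules of the two sides at ωB97M-V/def2-TZVP//B3LYP-D3(BJ)/def2-SVP in the gas phase.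

What remains is how much bonding has been made at the top of the climb. Here the bond orders are of Wiberg's kind, in the IAO basis and the charges are IAO charges, at B3LYP-D3(BJ)/def2-SVP. In the computed structure C7-C9 has covered 41% of the way to its product bond order at the transition state, and C6-C2 has covered 28% of the way to its product bond order. Over the pair, the two forming bonds have made 34% of their change in bond order on average. As to where the top lies on the path, the blind forecast that the transition state would be central does not hold: the saddle point is early.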